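In `CC(C)(C)[C:6]1=[CH:5][CH:4]=[CH:7][CH2:8][S:1]1>>CC(C)(C)[C:6](/[CH:5]=[CH:4]\[CH:7]=[CH2:8])=[S:1]`, S1-C8 has to be broken, and no bond between two atoms that are not already joined has to be made.

The step drawn here, read from left to right, is a six-electron ring opening of a 2H-thiopyran, in which the bond from sulfur to the saturated ring carbon breaks, to an open-chain thiocarbonyl compound with a cis middle double bond.

What is the molecule on the left? `CC(C)(C)[C:6]1=[CH:5][CH:4]=[CH:7][CH2:8][S:1]1` is a six-membered ring with one sulfur atom. Its ring atoms carry the labels S1, C6, C5, C4, C7 and C8. C5-C6 and C7-C4 are its double bonds, and C8 is its methylene carbon.

What is the molecule on the right? `[CH2:8]=[CH:7]/[CH:4]=[CH:5]\[C:6](=[S:1])C(C)(C)C` is an open chain with S1 at one end and C8, a methylene end, at the other.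

What do the two ends of the broken bond keep? S1 keeps C6 as its one bonded partner, and C8 keeps C7 as its one bonded heavy atom.

Where do the double bonds stand on the product side? S1-C6 rises to a double bond, the thiocarbonyl group of the product. C8-C7 rises to a double bond. C4-C5 rises to a double bond. C5-C6 drops to a single bond, and C7-C4 drops to a single bond.

What sits at the reacting atoms? A tert-butyl group stands on C6. C8 carries two hydrogens, C4, C5 and C7 carry one hydrogen each, and S1 carries none.

The geometries, the harmonic frequencies and the energies all come from one level, B3LYP-D3(BJ)/def2-SVP in the gas phase; the class is one in which one molecule becomes another; for both reaction energies the reactant side's energy is taken off the product side's: a difference between the reactant and the product, each at its lowest located minimum.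

This step has an electronic reaction energy of 15.9 kcal/mol; with zero-point energy it stands at 14.9 kcal/mol: a correction of -1.0 kcal/mol.

Every vibration keeps some energy even at absolute zero, its zero-point energy; no molecule is gained or lost here, so the correction reflects stiffer or softer vibrations, not more or fewer of them.

Leaving the class aside and counting all 14,077 computed steps in which one molecule becomes another, none larger than 26 non-hydrogen atoms, the middle one of the corrections is 0.0 kcal/mol; four in five stay between -0.9 kcal/mol and +1.8 kcal/mol; for any such step of a class not counted here the electronic reaction energy stands as the estimate; margin 1.8 kcal/mol.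

Among 290 counted steps of this class the median correction is -1.0 kcal/mol; -1.2 kcal/mol to -0.8 kcal/mol holds four in five; this step lies inside that range.

The class's rule gives a further step's reaction energy with zero-point energy as its electronic reaction energy less 1.0 kcal/mol, give or take 0.2 kcal/mol, as far as that range reaches from the median; such a margin covers the correction alone and says nothing of how accurate either reaction energy is.

Worked on this step, the rule by the count of molecules keeps 15.9 kcal/mol; computed: 14.9 kcal/mol; 1.0 kcal/mol apart, inside the count's margin of 1.8 kcal/mol.

The class's rule on this step: 15.9 kcal/mol less 1.0 kcal/mol gives 14.9 kcal/mol, which is the computed value to the tenth; the nearer estimate is the class's.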